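The bonds to be made and broken in `CN1[CH2:4][C:5](c2ccc(F)cc2)=[C:1](C)[CH2:7]1>>Cn1[cH:4][c:5](-c2ccc(F)cc2)[c:1](C)[cH:7]1.[H][H]` are these: H4-H7 forms, and H4-C4 and C7-H7 break. The ring on the left holds five atoms, one nitrogen and four carbons. C4 and C7 are the two ring carbons bonded to the nitrogen, with H4 on C4 and H7 on C7. C5 bears the fluorophenyl group, C1 bears a methyl group, and a second methyl group stands on the nitrogen. C5 and C1 are joined by the double bond of the left side. As drawn on the right, C4-C5 rises to a double bond, C1-C7 rises to a double bond, and C5-C1 drops to a single bond. As drawn, from left to right, this step is a loss of dihydrogen from a five-membered ring (a 1,4-elimination across the ring).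

The saddle point and the minima on both sides were optimised at B3LYP-D3(BJ)/def2-SVP in the gas phase, and every other level named here is a single point on those geometries. How high does the saddle point stand above the reactant? How far does that number differ from one level to the next? And how do the two sides of the equation stand against each other at each level?

Throughout, barriers are counted from the reactant at its lowest located minimum; unless something else is named they are given in electronic energy, in the gas phase, at B3LYP-D3(BJ)/def2-SVP. The step faces a barrier of 45.8 kcal/mol in electronic energy above the reactant at its lowest located minimum at B3LYP-D3(BJ)/def2-SVP in the gas phase. Take now the two levels whose names begin like that of the geometry's own level. One of them assigns a barrier of 50.1 kcal/mol in electronic energy above the reactant at its lowest located minimum at B3LYP/6-31G(d)//B3LYP-D3(BJ)/def2-SVP in the gas phase. The other assigns a barrier of 46.6 kcal/mol in electronic energy above the reactant at its lowest located minimum at B3LYP-D3(BJ)/def2-TZVP//B3LYP-D3(BJ)/def2-SVP in the gas phase. A different name comes next, and the calculation there arrives at a barrier of 49.4 kcal/mol in electronic energy above the reactant at its lowest located minimum at M06-2X/6-311+G(d,p)//B3LYP-D3(BJ)/def2-SVP in the gas phase. Two levels remain, which share a functional and differ in basis set. The first of this pair returns a barrier of 49.1 kcal/mol in electronic energy above the reactant at its lowest located minimum at ωB97X-D/def2-SVP//B3LYP-D3(BJ)/def2-SVP in the gas phase, and the second returns a barrier of 49.6 kcal/mol in electronic energy above the reactant at its lowest located minimum at ωB97X-D/def2-TZVP//B3LYP-D3(BJ)/def2-SVP in the gas phase.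

Now the two sides of the equation, with the ring on the left and the two molecules on the right. Between them the calculation finds a reaction energy of 6.2 kcal/mol in electronic energy between the separate, relaxed molecules of the two sides at B3LYP-D3(BJ)/def2-SVP in the gas phase. The two levels with the related names assign a reaction energy of 6.2 kcal/mol in electronic energy between the separate, relaxed molecules of the two sides at B3LYP/6-31G(d)//B3LYP-D3(BJ)/def2-SVP in the gas phase and a reaction energy of 5.2 kcal/mol in electronic energy between the separate, relaxed molecules of the two sides at B3LYP-D3(BJ)/def2-TZVP//B3LYP-D3(BJ)/def2-SVP in the gas phase. The next level in the order assigns a reaction energy of 7.4 kcal/mol in electronic energy between the separate, relaxed molecules of the two sides at M06-2X/6-311+G(d,p)//B3LYP-D3(BJ)/def2-SVP in the gas phase. The closing pair of levels assigns a reaction energy of 8.9 kcal/mol in electronic energy between the separate, relaxed molecules of the two sides at ωB97X-D/def2-SVP//B3LYP-D3(BJ)/def2-SVP in the gas phase and a reaction energy of 8.4 kcal/mol in electronic energy between the separate, relaxed molecules of the two sides at ωB97X-D/def2-TZVP//B3LYP-D3(BJ)/def2-SVP in the gas phase.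

Each barrier can now be set against the geometry's own level, in the same order as before. Opening the series, in electronic energy in the gas phase, the change from B3LYP-D3(BJ)/def2-SVP to B3LYP/6-31G(d)//B3LYP-D3(BJ)/def2-SVP raises the barrier, counted from the reactant at its lowest located minimum, by 4.3 kcal/mol. Second in line, in electronic energy in the gas phase, the change from B3LYP-D3(BJ)/def2-SVP to B3LYP-D3(BJ)/def2-TZVP//B3LYP-D3(BJ)/def2-SVP moves the barrier, counted from the reactant at its lowest located minimum, by 0.8 kcal/mol, which counts as about the same. For the level with the different name, in electronic energy in the gas phase, the change from B3LYP-D3(BJ)/def2-SVP to M06-2X/6-311+G(d,p)//B3LYP-D3(BJ)/def2-SVP raises the barrier, counted from the reactant at its lowest located minimum, by 3.7 kcal/mol. Of the remaining pair, in electronic energy in the gas phase, the change from B3LYP-D3(BJ)/def2-SVP to ωB97X-D/def2-SVP//B3LYP-D3(BJ)/def2-SVP raises the barrier, counted from the reactant at its lowest located minimum, by 3.4 kcal/mol. For its partner, in electronic energy in the gas phase, the change from B3LYP-D3(BJ)/def2-SVP to ωB97X-D/def2-TZVP//B3LYP-D3(BJ)/def2-SVP raises the barrier, counted from the reactant at its lowest located minimum, by 3.8 kcal/mol.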